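Student: What does this aryl radical have to pay to close its ring?

Tutor: How high is the one barrier between these two structures? Look at them together before any energy comes in: `C(c1ccccc1)SC1=C(C(N[C@H](S1)c1c(O)ccc([c:2]1)OC[CH:3]=[CH2:8])=O)C#N>>N#CC1=C(S[C@H](c2c(O)ccc3[c:2]2[C@@H:3]([CH2:8])CO3)NC1=O)SCc1ccccc1`.

Read left to right, the step is a five-membered ring closure by an aryl radical onto an allyl group.

Read the left side with care. C2 is a carbon of the benzene ring that bears no hydrogen and carries the unpaired electron. On one side of it stands the ring carbon that holds the sulfur-and-nitrogen ring, and on the other the ring carbon that holds the allyl ether oxygen. From that oxygen runs a methylene group, then C3, doubly bonded to the terminal carbon C8. On the right, C3-C2 forms and C8-C3 becomes single. C8 is now a methylene end with the unpaired electron.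

Two questions about the geometry come next. How long is the new bond at the transition state, and what has happened there to the double bond? The double bond begins as C8-C3 at 1.33 Å at the reactant end. The optimised saddle point has C3-C2 measuring 2.30 Å in the transition structure, alongside C8-C3 at 1.35 Å in the transition state. Compare these with a C3-C2 length of 1.53 Å at the product end, alongside C8-C3 at 1.48 Å at the path's product end.

Now the energies: counting starts at the minimum on the reactant side, with gas-phase free energy (low modes treated after Grimme, 298 K, 1 atm). The source of energies and geometries is OrbMol v2 (a neural network potential).

So how high is the step? The calculation returns a 2.6 kcal/mol barrier. And where does it finish? The ring closure comes with a reaction energy of -30.3 kcal/mol, between the path's two minima. The path started from one starting conformer. The potential was built to copy ωB97M-V with def2-TZVPD.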